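`C[N+:7](C)([C@H:6](C1CC1)[CH:2]=[CH2:8])[O-:1]`

The bonds to keep an eye on are C8-O1 and C6-N7, both labelled in this reaction: `C[N+:7](C)([C@H:6](C1CC1)[CH:2]=[CH2:8])[O-:1]>>C[N:7](C)[O:1][CH2:8]/[CH:2]=[CH:6]/C1CC1`. As drawn, from left to right, this step is a [2,3]-Meisenheimer rearrangement of an allylic amine oxide.

Start with the left side. N7 carries the formal positive charge and has four bonds: two to methyl groups, one to the oxygen O1 and one to the carbon C6. O1 is bonded to N7 alone and carries the formal negative charge. C6 is a drawn stereocentre bearing one hydrogen, a cyclopropyl group and a vinyl group, whose inner carbon is C2 and whose terminal methylene is C8. The chain to read is O1, N7, C6, C2, C8, with the double bond at its end.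

Now the right side, which is uncharged. C8-O1 is the new bond, joining the two ends of that chain. C6-N7 breaks, leaving N7 with three bonds, to its two methyl groups and O1. C8-C2 drops to a single bond, and C2-C6 rises to a double bond. C8 is now a methylene group between O1 and C2. The new double bond is drawn E, with C8 and the cyclopropyl group on opposite sides, and C6 is no longer a stereocentre.

One set of geometries, optimised at B3LYP-D3(BJ)/def2-SVP, serves both levels; all energies are electronic energies in the gas phase; a reaction energy is the difference between the reactant and the product, each at its lowest located minimum. This step's reaction energy is -17.2 kcal/mol at B3LYP-D3(BJ)/def2-SVP and -14.3 kcal/mol at B3LYP-D3(BJ)/def2-TZVP; the shift is +2.9 kcal/mol. Within the class, over 91 counted steps, shifts run from +2.6 kcal/mol to +4.5 kcal/mol in eight cases of ten, with a median of +3.5 kcal/mol; among those counted, this step lies inside that span. As to a further step of the class, add 3.5 kcal/mol to the value at B3LYP-D3(BJ)/def2-SVP, and the result estimates that step's reaction energy at B3LYP-D3(BJ)/def2-TZVP, usually to within 1.0 kcal/mol, that span's farthest reach from its median; the margin tells how well the one level can stand in for the other in this class, not how accurate either is. On this step: -17.2 kcal/mol plus 3.5 kcal/mol gives -13.7 kcal/mol; at B3LYP-D3(BJ)/def2-TZVP the calculation gives -14.3 kcal/mol, a gap of 0.6 kcal/mol, inside the margin; taken over unchanged, the value at B3LYP-D3(BJ)/def2-SVP would lie 2.9 kcal/mol from the one at B3LYP-D3(BJ)/def2-TZVP.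

How often such an estimate holds was counted on some computed cases of the class; for further cases it may hold less often.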